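Bonds to settle in `C[C:3]1(C)[CH:4]=[CH:7][C:9](c2ccccc2F)=[CH:5][S:6]1>>C[C:3](C)=[CH:4]/[CH:7]=[C:9](/c1ccccc1F)[CH:5]=[S:6]`: S6-C3 is the one bond that has to break, and no pair of atoms that starts out unbonded ends up bonded.

The step drawn here, read from left to right, is a six-electron ring opening of a 2H-thiopyran, in which the bond from sulfur to the saturated ring carbon breaks, to an open-chain thiocarbonyl compound with a cis middle double bond.

Left side, for the record: the reactant is a neutral six-membered ring of one sulfur and five carbons. Connectivity around it: S6 is joined to C3 and C5, C3 to C4, C4 to C7, C7 to C9, and C9 to C5. The two ring double bonds are C4-C7 and C9-C5, with the single bond C7-C9 between them. C3 carries two methyl groups. C9 carries a phenyl ring with fluorine on the ring carbon next to the point of attachment. C4, C7 and C5 each carry one hydrogen.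

Right side: the product is a neutral open chain, and its backbone runs S6, C5, C9, C7, C4, C3. S6 is the chain end at one side, with C5 as its one neighbour. S6-C5 rises to a double bond. At the other end, C3-C4 rises to a double bond, which leaves the two methyl groups on a doubly bonded chain-end carbon. C7-C9 rises to a double bond in the middle of the chain. C4-C7 drops to a single bond, and C9-C5 drops to a single bond. Three double bonds now alternate with two single bonds along the backbone, where the ring had two double bonds.

The energies are electronic, in the gas phase; reaction energies are differences between the reactant and the product, each at its lowest located minimum; only the level of the energy changes: the geometries are those of B3LYP-D3(BJ)/def2-SVP. This step's reaction energy is 13.5 kcal/mol at B3LYP-D3(BJ)/def2-SVP and 18.7 kcal/mol at ωB97M-V/def2-TZVP, a shift of +5.2 kcal/mol. Over 290 counted steps of this class, the median shift is +5.6 kcal/mol and eight of ten fall between +3.8 kcal/mol and +7.0 kcal/mol; this step is among those counted and lies inside that span. Given a further step of the class, add 5.6 kcal/mol to the value at B3LYP-D3(BJ)/def2-SVP, and the result estimates its reaction energy at ωB97M-V/def2-TZVP, usually to within 1.8 kcal/mol, as far as that span reaches from the median; the margin tells how well the one level can stand in for the other in this class, not how accurate either is. On this step: 13.5 kcal/mol plus 5.6 kcal/mol gives 19.1 kcal/mol, against 18.7 kcal/mol at ωB97M-V/def2-TZVP, 0.4 kcal/mol away, inside the margin.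

How often such an estimate holds was counted on some computed cases of the class; for further cases it may hold less often.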